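In `C=[CH:3][OH:9].C[C:2](C)=[CH:6]N>>C=[CH:3][C:2](C)(C)[C@H:6](N)[OH:9]`, C2-C3 and C6-O9 have to be made and C3-O9 has to be broken: how far does the barrier of this step depend on the kind of calculation, and what do I allow for on a next step? A class here gathers steps in which the same bonds change; in this step a carbon-carbon bond forms, a carbon-oxygen bond forms, a carbon-oxygen bond breaks and a carbon-carbon double bond becomes a single bond; its fellow members are steps that start from two molecules, from a public data set, recomputed here. Of a structure only the changing bonds, and which of them have an atom in common, decide on membership; 10 non-hydrogen atoms is the largest member's size.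

Start with the two molecules. One is ethenol, an enol: C3 carries the hydroxyl oxygen O9, one hydrogen and a methylene end joined to it by a double bond. The other is an enamine: C2 carries two methyl groups and is doubly bonded to C6, and C6 carries an amino group and one hydrogen. As drawn, C2 has no hydrogen and C6 has one. Each new bond ends on a carbon of the enamine's double bond: C3 goes to C2, and O9 goes to C6. C2-C6 drops to a single bond. At the saddle point C2, C3, O9 and C6 form a ring of four atoms. In the product, C2 is a quaternary carbon bearing the two methyl groups, C6 and a vinyl group built on C3; C6 is a stereocentre bearing the amino group, the hydroxyl oxygen O9 and one hydrogen.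

Counted from the separated molecules: electronic energies, gas phase, geometries from B3LYP-D3(BJ)/def2-SVP throughout. At B3LYP/def2-SVP this step's barrier is 57.7 kcal/mol, at B3LYP-D3(BJ)/def2-SVP 50.9 kcal/mol: a move by -6.8 kcal/mol. Of its class 179 steps are computed alike: for them that move has a median of -6.4 kcal/mol, and eight of ten lie between -8.1 kcal/mol and -5.2 kcal/mol: this step lies inside that span. To estimate the barrier at B3LYP-D3(BJ)/def2-SVP of a next step computed alike, take its barrier at B3LYP/def2-SVP, add the median of the class and keep 1.7 kcal/mol as allowance; eight of ten or more of the counted steps lay inside. With nothing added this step's barriers at B3LYP/def2-SVP and at B3LYP-D3(BJ)/def2-SVP lie 6.8 kcal/mol apart; the class's median added gives a sum of 51.3 kcal/mol, 0.4 kcal/mol away: within the allowance. The 179 steps counted include this step.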